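On the step `[NH:7]=[CH2:2].C[CH2:3][CH:9](C)[NH2:4]>>[H]/[N:4]=[CH:9]\C.C[CH2:3][CH2:2][NH2:7]`, hydrogen alone sits on the reacting atoms of the imine, and a methyl group sits on each of the two reacting carbons of the amine. Its class: steps of two public data sets, computed anew, in which bonds between the same elements form, break and change their order in the same pattern. One molecule is methanimine: C2 is a methylene end joined to N7 by a double bond, and N7 bears one hydrogen. The other is sec-butylamine. Its primary amino group is N4, with two hydrogens, one of them H4. N4 stands on C9, a secondary carbon that also bears a methyl group and one hydrogen. C9 is bonded to C3, a methylene carbon whose other carbon neighbour is a terminal methyl group. Neither molecule contains a ring as drawn, and all four species are neutral. Two bonds form and two break. C3-C9 breaks and C2-C3 forms, which passes the ethyl fragment, C3 with its methyl group, from C9 to C2. H4-N4 breaks and N7-H4 forms, which passes H4 from one nitrogen to the other. C9-N4 rises to a double bond, and C2-N7 drops to a single bond. At the saddle point the reacting atoms form a ring of six atoms, running C2, C3, C9, N4, H4, N7 and back to C2. The products are propylamine, with its new C2-C3 bond and two hydrogens on N7, and ethanimine, whose N4 keeps one hydrogen. Electronic energies in the gas phase, barriers from the separated molecules; both levels on geometries from B3LYP-D3(BJ)/def2-SVP. This step's barrier reads 76.1 kcal/mol at M06-2X/def2-TZVP and 78.1 kcal/mol at ωB97M-V/def2-TZVP, a move by +2.0 kcal/mol. Eight of ten of the 88 steps of its class computed alike show a move between +0.4 kcal/mol and +2.6 kcal/mol, with a median of +1.9 kcal/mol: this step lies inside that span. What to allow for on a next step of this class computed alike: 1.5 kcal/mol around the barrier at M06-2X/def2-TZVP with the class's median added, as in eight of ten or more of these steps. For this step the sum is 78.0 kcal/mol and the barrier at ωB97M-V/def2-TZVP 78.1 kcal/mol: 0.1 kcal/mol apart, within the allowance; without the median added the miss is 2.0 kcal/mol; this step is one of the 88 steps counted.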